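`C[C:5](=[S:9])[O:8][c:6]1ccc(-c2ccccn2)cc1`

How does the aryl ring get from O8 to S9 in this molecule, and what does the move cost?

How long are C6-O8 and C6-S9 at the top of the path? To reach that question, let us begin with the drawing, and take each part in turn:

`C[C:5](=[S:9])[O:8][c:6]1ccc(-c2ccccn2)cc1>>C[C:5]([S:9][c:6]1ccc(-c2ccccn2)cc1)=[O:8]`

As drawn, from left to right, this step is a 1,3 shift of an aryl group from oxygen to sulfur in O-aryl thiono compounds.

Look at what is joined to what. C5 carries a methyl group, a double bond to S9 and a single bond to O8. O8 links C5 to C6, a carbon of the benzene ring, and opposite C6 that ring carries a pyridine ring. S9 starts out with no bond to the ring. At C6, the new bond C6-S9 forms and C6-O8 breaks. In the same step, O8-C5 rises to a double bond and C5-S9 drops to a single bond. So the open questions are these. How far apart do the atoms stand at the saddle point? How much has each bond changed there? Does anything stop along the way? And what is the height of the climb?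

Take the lengths. The reactant starts with a C6-O8 distance of 1.39 Å at the reactant end of the path. At the top of the path the optimised structure has C6-S9 at 2.28 Å and C6-O8 at 1.86 Å at the transition state. The product then ends with a C6-S9 distance of 1.78 Å at the product end of the path.

Next, how far has each bond come? Here the bond orders are of Wiberg's kind, in the IAO basis and the charges are IAO charges, at B3LYP-D3(BJ)/def2-SVP. In the calculation, C6-S9 has made 53% of its change in bond order at the transition state, and C6-O8 has made 54% of its change in bond order. Around C5, the same structure has O8-C5 with a bond order of 1.49 and C5-S9 with a bond order of 1.37.

Which of the two heteroatoms changes its charge on the way up? O8 carries -0.28 e on O8 at the reactant end of the path and -0.34 e on O8 at the transition state. S9 carries -0.14 e on S9 at the reactant end of the path and -0.04 e on S9 at the transition state.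

Where does this structure lie between the two ends? Here the saddle point is central, and along the path the bonds change in one stage.

Now for the cost of the move. Note that unless something else is named, an energy here is an electronic energy at ωB97M-V/def2-TZVP on geometries from B3LYP-D3(BJ)/def2-SVP in the gas phase and a barrier is counted from the minimum at the reactant end of the path. The calculation gives a 43.5 kcal/mol barrier at ωB97M-V/def2-TZVP//B3LYP-D3(BJ)/def2-SVP in the gas phase, in electronic energy, above the minimum at the reactant end of the path.

And where does the step end? The path closes with a -11.8 kcal/mol reaction energy at ωB97M-V/def2-TZVP//B3LYP-D3(BJ)/def2-SVP in the gas phase, in electronic energy, between the minima at the two ends of the path.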